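I look at what sits on the reacting atoms in `C[N:7]=[N+:8]=[N-:9].COC(OC)/[CH:1]=[CH:3]/C>>COC(OC)[C@@H:1]1[N:7](C)[N:8]=[N:9][C@H:3]1C`. C1 bears a carbon with two methoxy groups. C3 bears a methyl group. N7 bears a methyl group, and N9 is the bare end of the azide. Two bonds form, N7-C1 and N9-C3. C1-C3 drops to a single bond. N7-N8 drops to a single bond. The product has a five-membered ring.

As drawn, from left to right, this step is a 1,3-dipolar cycloaddition of an azide to an alkene.

The forecaster reasoned that neither group on the alkene would markedly narrow the frontier-orbital gap with the azide. It expected both groups to get in the way of the approaching azide ends. The forecaster thought the acetal group would do this above all. It expected a slight upward nudge to the barrier from them.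

The forecaster reasoned that trading two pi bonds for two sigma bonds should release energy. It expected the azide's lost stabilisation and the eclipsed groups on the new ring to temper that gain. The forecaster thought the substituted alkene would also give back less.

I fix my yardstick now: the setting, unless another is named: electronic energy, ωB97M-V/def2-TZVP//B3LYP-D3(BJ)/def2-SVP, the gas phase, with a barrier measured from the separated molecules. The calculation gives a barrier of 19.8 kcal/mol at ωB97M-V/def2-TZVP//B3LYP-D3(BJ)/def2-SVP in the gas phase, in electronic energy, above the separated molecules.

The blind forecast of 23.0 kcal/mol for the barrier in electronic energy above the separated molecules at ωB97M-V/def2-TZVP//B3LYP-D3(BJ)/def2-SVP in the gas phase turned out 3.2 kcal/mol too high.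

I add zero-point energy and get a barrier of 21.2 kcal/mol at ωB97M-V/def2-TZVP//B3LYP-D3(BJ)/def2-SVP in the gas phase, in electronic energy with zero-point energy, above the separated molecules. Enthalpy comes next, with a barrier of 20.5 kcal/mol at ωB97M-V/def2-TZVP//B3LYP-D3(BJ)/def2-SVP in the gas phase, in enthalpy, above the separated molecules. Then free energy: I write down a barrier of 34.4 kcal/mol at ωB97M-V/def2-TZVP//B3LYP-D3(BJ)/def2-SVP in the gas phase, in free energy (harmonic, 1 atm), above the separated molecules. The low modes come next, and I note a barrier of 34.8 kcal/mol at ωB97M-V/def2-TZVP//B3LYP-D3(BJ)/def2-SVP in the gas phase, in free energy (low modes after Grimme, 1 atm), above the separated molecules.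

The standard state of a free energy for dissolved molecules is the fixed reference concentration at which each species is counted. Switching to that reference, I get a barrier of 32.5 kcal/mol at ωB97M-V/def2-TZVP//B3LYP-D3(BJ)/def2-SVP in the gas phase, in free energy (harmonic, 1 M), above the separated molecules. With the low modes treated as before, I settle on a barrier of 32.9 kcal/mol at ωB97M-V/def2-TZVP//B3LYP-D3(BJ)/def2-SVP in the gas phase, in free energy (low modes after Grimme, 1 M), above the separated molecules.

Now the zero. So far I have counted from the separated molecules. The two partners also form a complex. Taking that as my zero, I find a barrier of 24.8 kcal/mol at ωB97M-V/def2-TZVP//B3LYP-D3(BJ)/def2-SVP in the gas phase, in electronic energy, above the complex of the two partners. Counted from the complex of the two partners the barrier in electronic energy at B3LYP-D3(BJ)/def2-SVP in the gas phase is 7.0 kcal/mol higher than counted from the separated molecules. Keep basis-set superposition in mind: with a double-zeta basis, partners that sit close use each other's basis functions, so the complex and the saddle point both come out a few kcal/mol too low relative to the separated molecules. The free-energy count from there stands at a barrier of 27.3 kcal/mol at ωB97M-V/def2-TZVP//B3LYP-D3(BJ)/def2-SVP in the gas phase, in free energy (low modes after Grimme, 1 M), above the complex of the two partners.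

Last, I ask where the step leads.

The blind forecast of -21.0 kcal/mol for the reaction energy in electronic energy between the separate, relaxed molecules of the two sides at ωB97M-V/def2-TZVP//B3LYP-D3(BJ)/def2-SVP in the gas phase turned out 12.3 kcal/mol too high.

The step carries a -33.3 kcal/mol reaction energy at ωB97M-V/def2-TZVP//B3LYP-D3(BJ)/def2-SVP in the gas phase, in electronic energy, between the separate, relaxed molecules of the two sides. The path spans a -25.7 kcal/mol reaction energy at ωB97M-V/def2-TZVP//B3LYP-D3(BJ)/def2-SVP in the gas phase, in electronic energy, between the minima at the two ends of the path. The geometry level gives a -20.7 kcal/mol reaction energy at B3LYP-D3(BJ)/def2-SVP in the gas phase, in electronic energy, between the minima at the two ends of the path.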